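Take the groups on the reacting atoms as drawn in `[H]/N=[CH:2]\[CH:8]=C.C[NH:6]NN>>[H]/N=[CH:2]\[N:6](C)NN.C=[CH2:8]`: C2 carries an imine nitrogen and a hydrogen, C8 carries a methylene end and a hydrogen, and N6 carries a methyl group, a chain of two further nitrogens and H6. In this step a carbon-hydrogen bond forms, a carbon-nitrogen bond forms, a carbon-carbon bond breaks and a hydrogen-nitrogen bond breaks; the steps of its class, steps that start from two molecules, taken from a public data set and computed anew, all share this pattern of bonds between the same elements. Of a structure only the changing bonds, and which of them have an atom in common, decide on membership; 10 non-hydrogen atoms is the largest member's size. What are the two molecules? One, `[H]/N=[CH:2]\[CH:8]=C`, is an open chain: a nitrogen with its hydrogen, double-bonded to C2, then C8, double-bonded to the methylene end. The other, `C[NH:6]NN`, is a straight chain of three nitrogens with the methyl group on the end one, N6, and each of the three nitrogens bears hydrogen. Which bonds change, then? On the carbon side, C2-C8 breaks. On the nitrogen side, N6-H6 breaks. Across the two molecules, N6-C2 forms and H6-C8 forms. At the saddle point, you find C2, C8, H6 and N6 in a ring of four atoms. And what comes out? In `[H]/N=[CH:2]\[N:6](C)NN`, C2 now bears N6 where it bore C8, and in `C=[CH2:8]`, ethene, C8 now bears the former H6 where it bore C2.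

Electronic energies in the gas phase, barriers from the separated molecules; both levels on geometries from B3LYP-D3(BJ)/def2-SVP. Between M06-2X/def2-TZVP and ωB97M-V/def2-TZVP this step's barrier moves by +1.1 kcal/mol: from 75.8 kcal/mol to 76.9 kcal/mol. That move has a median of +0.6 kcal/mol in its class (90 steps computed alike) and runs from +0.1 kcal/mol to +1.1 kcal/mol in eight of ten: this step lies at the upper edge of that span. What carries over to a next step computed alike is the barrier at M06-2X/def2-TZVP plus the class's median, with an allowance of 0.5 kcal/mol, as an estimate of the barrier at ωB97M-V/def2-TZVP: of the steps counted, eight of ten or more bear that out. This step's own barriers, 75.8 kcal/mol at M06-2X/def2-TZVP and 76.9 kcal/mol at ωB97M-V/def2-TZVP, differ by 1.1 kcal/mol; the class's median added gives a sum of 76.4 kcal/mol, 0.5 kcal/mol away: within the allowance. The 90 steps counted include this step.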